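Look at the board, and keep to what the drawing gives you: `n1[c:7](c[nH]c1)[CH:4]CCC1CNC1.c1cc(ccc1)S(=O)(=O)[CH:9]=[CH2:5]>>C1(CNC1)CC[C@H:4]([c:7]1nc[nH]c1)[CH2:5][CH:9]S(=O)(=O)c1ccccc1`. The forecaster's first thought on seeing these structures was a plain one: the radical carbon would attack the terminal carbon of the vinyl group. Can you name the atoms? The forecaster pictured C4 attacking C5, and it expected a new radical on C9 next to the sulfonyl group.

In kind, the step is an addition of a carbon radical to an alkene bearing an acceptor group.

Read the drawing with me. C4 sits on the ring carbon C7, and C9 carries the sulfonyl group. C4-C5 forms, and C5-C9 turns into a single bond.

How reactive is that radical? The forecaster reasoned that conjugation with the imidazole ring should make C4 fairly stable, much like a benzylic radical. It expected C4 to be less reactive than a plain alkyl radical. The forecaster thought the radical somewhat nucleophilic too, and it expected the sulfonyl group to lower the acceptor orbital of the alkene. That polar match should help the addition.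

So how large is the barrier? The forecaster reasoned that the free energy barrier should exceed the electronic one because the transition state would be tighter and soft motions would be restricted. It also assumed that the partners would lose some weak contact on reorienting for attack, and that this would push the barrier up. The forecaster concluded with a single figure.

And the forming bond? The forecaster expected an early transition state for an exothermic addition, with C4-C5 long. It reasoned that the stabilised radical would keep the exothermicity moderate, so the transition state should be less than extremely early. The forecaster concluded with a single distance here as well.

Now you can turn to the calculation. The scale is gas-phase free energy (1 atm, 298 K, Grimme's treatment of low modes), from the complex of the two partners. The neural network potential OrbMol v2 produced the geometries and energies.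

What comes out for the climb? The computation returns a barrier of 9.2 kcal/mol, and the blind forecast of 11.0 kcal/mol for the barrier was 1.8 kcal/mol too high. Beside it stands a reaction energy of -10.8 kcal/mol between the path's two minima. Just one starting arrangement and conformer of the partners was followed.

What about the vinyl bond? The optimised structures have C5-C9 at 1.32 Å at the path's reactant end, C5-C9 at 1.36 Å at the saddle point and C5-C9 at 1.48 Å at the end of the path.

And the link from the radical carbon to its ring? Here you find C4-C7 of length 1.40 Å at the path's reactant end, C4-C7 at 1.43 Å in the transition state and C4-C7 at 1.50 Å at the end of the path.

Finally, look at the bond between the two partners. The computation finds a C4-C5 length of 1.56 Å at the end of the path. Then comes C4-C5 at 2.17 Å at the saddle, and the guess of 2.27 Å for C4-C5 lay 0.10 Å too long. The potential mimics ωB97M-V with def2-TZVPD.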